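For the step `Fc1c(F)c(F)c([N:4]=[N+:2]=[N-:3])c(F)c1F.O=C[CH:7]=[CH2:5]>>O=C[C@H:7]1[N:3]=[N:2][N:4](c2c(F)c(F)c(F)c(F)c2F)[CH2:5]1`, how high is the barrier, how long are the two forming bonds at the transition state, and where on the path does that transition state stand?

The forecaster reasoned from the substituents that the pentafluorophenyl group should drain electron density from the azide and lower both its frontier orbitals. It reasoned that the aldehyde should lower those of the alkene. The forecaster concluded that two electron-poor partners would meet and that neither orbital pairing should be strongly dominant. The forecaster reasoned that the terminal carbon C5 should be the more electrophilic site and that the N4-C5 distance should be the shorter of the two. N3-C7 should stay the longer one, because the internal carbon C7 should be the less electrophilic site. The forecaster pictured a transition state with the ring not yet present, the alkene only partly pyramidalized and the azide just starting to bend. It concluded that this point should sit in the middle of the path.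

As drawn, from left to right, this step is a 1,3-dipolar cycloaddition of an azide to an alkene. Partner A is `[N-:3]=[N+:2]=[N:4]c1c(F)c(F)c(F)c(F)c1F`, which bears N2, N3 and N4, and partner B is `[CH2:5]=[CH:7]C=O`, which bears C5 and C7.

Now the structures as drawn. N4 carries the pentafluorophenyl ring, N2 is the central nitrogen and N3 the terminal one. C5 is the terminal carbon of the double bond, and C7 is the internal carbon that carries the aldehyde group. Two bonds form, N4-C5 and N3-C7. The C5-C7 bond drops to a single bond, and so does N4-N2. The product is a five-membered ring.

Along the computed route, the path has a single stage. The next question is the height of the climb. Unless the sentence names something else, read every energy as electronic energy at ωB97M-V/def2-TZVP on geometries from B3LYP-D3(BJ)/def2-SVP in the gas phase and every barrier as measured from the separated molecules. Split into distortion and interaction, the 19.1 kcal/mol of electronic energy to distort partner A, the 7.0 kcal/mol of electronic energy to distort partner B and the electronic interaction energy of -16.6 kcal/mol between them add up to the barrier of 9.5 kcal/mol in electronic energy above the separated molecules at B3LYP-D3(BJ)/def2-SVP in the gas phase. The climb itself comes out as a 15.4 kcal/mol barrier above the separated molecules, in electronic energy at ωB97M-V/def2-TZVP//B3LYP-D3(BJ)/def2-SVP in the gas phase. The blind forecast of 17.0 kcal/mol for the barrier in electronic energy above the separated molecules at ωB97M-V/def2-TZVP//B3LYP-D3(BJ)/def2-SVP in the gas phase came out 1.6 kcal/mol too high, which counts as a hit. Over the whole step the calculation has a reaction energy that comes to -27.0 kcal/mol between the separate, relaxed molecules of the two sides, in electronic energy at ωB97M-V/def2-TZVP//B3LYP-D3(BJ)/def2-SVP in the gas phase.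

Now the geometry of the saddle point. The optimised structure has an N4-C5 distance of 2.04 Å at the transition state. The forecast of 2.10 Å for N4-C5 came out 0.06 Å too long, which counts as a hit. The other forming bond appears as an N3-C7 distance of 2.24 Å. The forecast of 2.25 Å for N3-C7 came out 0.01 Å too long, which counts as a hit. For comparison, the ring carries an N4-C5 distance of 1.47 Å at the product end of the path and an N3-C7 distance of 1.49 Å.

The last question needs bond orders. By bond order is meant the Wiberg bond order in the IAO basis, by charge the IAO charge, at B3LYP-D3(BJ)/def2-SVP. The saddle point has N4-C5 with a bond order of 0.38 at the transition state and N3-C7 with a bond order of 0.31. Among the bonds already present, the same structure has N4-N2 with a bond order of 1.36, C5-C7 with a bond order of 1.48 and N3-N2 with a bond order of 2.15. N4-C5 has covered 40% of the way to its product bond order, and N3-C7 has covered 32% of the way to its product bond order. The two forming bonds have made 36% of their change in bond order on average. The pair of forming bonds has a synchronicity of 0.89 at the transition state. The blind forecast that the transition state would be central does not hold: this is an early transition state.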